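`O=[C:9]1[CH2:3][CH:8]=[C:1](c2ccncc2)[CH2:6][O:4]1`

C3-C9 and C6-O4 have to break in `O=[C:9]1[CH2:3][CH:8]=[C:1](c2ccncc2)[CH2:6][O:4]1>>O=[C:9]=[O:4].c1cc([C:1]([CH:8]=[CH2:3])=[CH2:6])ccn1`: what stands on the two sides of this step, and what margin belongs on a further step of its class?

As drawn, from left to right, this step is a retro-hetero-Diels-Alder loss of carbon dioxide from a 3,6-dihydro-2-pyranone to a diene.

The reactant is a six-membered cyclic ester that carries a pyridyl group, joined through the ring carbon opposite the pyridine nitrogen. Its ring runs from the carbonyl carbon C9 through the methylene carbon C3, the alkene carbon C8, which bears one hydrogen, and the alkene carbon C1, which bears the pyridyl group, to the methylene carbon C6 and the ring oxygen O4, which closes back onto C9. The product side holds two separate molecules. One is carbon dioxide, built from C9, its carbonyl oxygen and O4. The other is a diene with the carbon chain C3, C8, C1, C6. The new bonds on the product side are double bonds: C3-C8, C1-C6 and O4-C9 each rise to a double bond. C8-C1 drops to a single bond. The two ends of the diene are the methylene carbons C3 and C6, and the pyridyl group stands on the inner carbon C1.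

The geometries come from B3LYP-D3(BJ)/def2-SVP and stay the same at both levels; by reaction energy is meant the difference between the separate, relaxed molecules of the two sides; electronic energies in the gas phase are used throughout. At B3LYP/def2-SVP this step's reaction energy is -0.5 kcal/mol; at B3LYP-D3(BJ)/def2-SVP it is 3.1 kcal/mol; the shift is +3.6 kcal/mol; so the reaction energy changes sign with the level. In this class, with 492 steps counted, the shift has its median at +4.3 kcal/mol; +3.6 kcal/mol to +5.9 kcal/mol holds eight of ten; this step is among those counted and lies at the lower end of that span. With a further step of this class in hand, the reaction energy at B3LYP-D3(BJ)/def2-SVP is estimated as the one at B3LYP/def2-SVP plus 4.3 kcal/mol, usually to within 1.6 kcal/mol, as far as that span reaches from the median; that margin is on the change of level alone. Applied to this step, the rule turns -0.5 kcal/mol into 3.8 kcal/mol (plus 4.3 kcal/mol); the calculation at B3LYP-D3(BJ)/def2-SVP has 3.1 kcal/mol; 0.7 kcal/mol apart, inside the margin.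

How often such an estimate holds was counted on some computed cases of the class; for further cases it may hold less often.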